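The forecaster could see the drawn structures, the list of bonds that change and the method to be used, and none of the computed numbers. The reactant is `O=CCCCO`, written with labels as `O[CH2:9][CH2:4][CH2:7][CH:3]=[O:5]`. On the product side stand three molecules: `[C-:3]#[O+:5]`, `[CH3:9]O` and `[CH2:7]=[CH2:4]`. Between the two drawings C9-H3 forms, while C3-H3 breaks, C9-C4 breaks and C7-C3 breaks. The reacting atoms H3, C3, C7, C4 and C9 make a ring of five atoms at the transition state.

The forecaster reasoned that two carbon-carbon single bonds and one bond to hydrogen would all have to be given up in one stroke. It reasoned that the payback from the new bond to hydrogen and from the new multiple bonds would be only partly in hand at the saddle point. The forecaster judged that the hydroxyl group on the accepting carbon would be a spectator and should give no help. The forecaster thought that the carbonyl oxygen would assist by letting its carbon leave as a stable small molecule. From all this a very costly step was expected. For the geometry, the hydrogen was expected to sit roughly between its two carbons, with its old bond stretched. The carbon-carbon bond at the alcohol end was expected to be considerably elongated but not yet severed. The forecaster held that the transition state would be neither reactant-like nor product-like.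

Now the geometry of the saddle point. The calculation gives lengths of 1.45 Å for C9-H3 and 1.28 Å for C3-H3 and 2.47 Å for C9-C4 and 1.77 Å for C7-C3 at the transition state. For the hydrogen between its two carbons, C9-H3 at the transition state, 1.45 Å, is longer than C3-H3, 1.28 Å. Within the carbon chain, C9-C4 at the transition state, 2.47 Å, is longer than C7-C3, 1.77 Å.

A word on the bookkeeping of electrons: charges are IAO charges and bond orders are Wiberg bond orders in the IAO basis, at B3LYP-D3(BJ)/def2-SVP on the data set's geometries. On how far the bonds around the ring have come: C9-C4 stands at 63% of its change in bond order at the transition state, and C7-C3 stands at 34% of its change in bond order. For the hydrogen's old bond, C3-H3 stands at 37% of its change in bond order. Over the ring as a whole, the four forming and breaking bonds have made 43% of their change in bond order on average.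

The remaining question is what the step costs. For the energies, barriers are counted from the reactant as the data set optimised it on its own; unless something else is named they are given in electronic energy, in the gas phase, at B3LYP-D3/TZVP. The energies are the RGD1 data set's own, at B3LYP-D3/TZVP; the set assigned the saddle point to this reaction with a trained classifier and reports no path followed from it at a DFT level; bond orders and charges are ours, at B3LYP-D3(BJ)/def2-SVP on the data set's geometries. The calculation gives a barrier of 89.9 kcal/mol in electronic energy at B3LYP-D3/TZVP in the gas phase (above the reactant as the data set optimised it on its own). For the balance between the two sides it gives a reaction energy of 30.2 kcal/mol in electronic energy at B3LYP-D3/TZVP in the gas phase (between the molecules of the two sides, each as the data set optimised it on its own). For the back reaction it gives a reverse barrier of 59.7 kcal/mol in electronic energy at B3LYP-D3/TZVP in the gas phase (above the separate products, each as the data set optimised it on its own).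

The verdicts come item by item. On the height of the climb: the blind forecast of 82.0 kcal/mol for the barrier in electronic energy at B3LYP-D3/TZVP in the gas phase (above the reactant as the data set optimised it on its own) came out 7.9 kcal/mol too low. On the hydrogen's old bond: the blind forecast of 1.48 Å for C3-H3 at the transition state came out 0.20 Å too long. On the carbon-carbon bond at the alcohol end: the forecast of 2.15 Å for C9-C4 came out 0.32 Å too short. On the look of the saddle point: the blind forecast that the transition state would be central holds: this is a central transition state.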